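The acetyl member: `CC(=O)[C:1]1=[CH:7][CH2:2][O:3][S@:4](=O)[CH2:9]1>>CC(=O)[C:1]([CH:7]=[CH2:2])=[CH2:9].O=[S:4]=[O:3]`. The hydrogen member: `O=[S@@:4]1[CH2:9][CH:1]=[CH:7][CH2:2][O:3]1>>O=[S:4]=[O:3].[CH2:9]=[CH:1][CH:7]=[CH2:2]`. The two reactions shown share their class: either one, taken from left to right as drawn, is a retro-hetero-Diels-Alder loss of sulfur dioxide from a sultine to a diene.

The single change between the two structures is the group on C1: an acetyl group in the acetyl member, a hydrogen atom in the hydrogen member. On the left-hand side of each reaction stands one molecule, a sultine whose ring of six atoms runs C1, C7, C2, O3, S4, C9, with a double bond between C1 and C7 and a further oxygen atom doubly bonded to S4. On the right-hand side stand two molecules: sulfur dioxide and a diene, which is butadiene in the hydrogen member and butadiene bearing an acetyl group in the acetyl member. In both members C9-S4 and C2-O3 break, and the ring is gone. C9-C1 rises to a double bond, as do C7-C2 and O3-S4, and C1-C7 drops to a single bond. The changed group stands on C1 on both sides. C1 is itself an atom whose bonds change: on the left-hand side it belongs to the ring double bond, and on the right-hand side it is an inner carbon of the diene. C9, the carbon that loses S4, is next to C1. C2, the carbon that loses O3, lies two bonds from C1.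

The level B3LYP-D3(BJ)/def2-SVP and the gas phase are common to the four reaction energies; reactants and products keep the structures optimised at B3LYP-D3(BJ)/def2-SVP, where their harmonic frequencies are computed as well; one definition serves both members: right-hand side less left-hand side, taken between the separate, relaxed molecules of the two sides; two reaction energies within 1.0 kcal/mol of each other are too close to call; otherwise the more negative one is named as the lower; each free energy is that of ideal gases at 1 atm and 298.15 K; one molecule ends as two in both reactions: translation and rotation are gained at the cost of vibration, a gain of entropy that the free energy counts and the electronic energy does not. In electronic energy the reaction energy of the acetyl member is 20.0 kcal/mol and that of the hydrogen member 14.4 kcal/mol; the difference comes to 5.6 kcal/mol, and the lower value belongs to the hydrogen member. The acetyl member's reaction energy in free energy amounts to 3.6 kcal/mol, the hydrogen member's to -1.6 kcal/mol: a difference of 5.2 kcal/mol, and the hydrogen member lies lower. The hydrogen member's reaction energy less the acetyl member's equals the energy of an exchange on paper, in which the hydrogen member's reaction runs forwards and the acetyl member's backwards. The step from electronic energy to free energy changes the reaction energy of the acetyl member by -16.4 kcal/mol and that of the hydrogen member by -16.0 kcal/mol; that takes the difference from -5.6 kcal/mol to -5.2 kcal/mol: a change of 0.4 kcal/mol. From 221 reactions of this class 240 pairs were formed and counted: this change of the kind of energy shifts a reaction energy by 16.3 kcal/mol and the difference within a pair by 0.4 kcal/mol, median sizes; in eight pairs out of ten the difference changes by at most 0.7 kcal/mol; a lower member can be named in electronic energy in 132 pairs: in free energy the same member is lower in 121, the other in none, and the call is too close in 11; that count includes this pair. For one more pair from the class, the difference in free energy can be put equal to the one in electronic energy, a rule that is off by 0.7 kcal/mol or less eight times out of ten; the ranking is kept in 121 of 132 ranked pairs; one reaction energy alone shifts by 16.3 kcal/mol in the median, at least double the 0.4 kcal/mol of a difference; the 0.7 kcal/mol reflects how the differences scatter, not how accurate the harmonic treatment is. In this pair the difference changes by 0.4 kcal/mol, within the rule's 0.7 kcal/mol; the ranking is the same both times: the hydrogen member lies lower in electronic energy and in free energy.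

How often such an estimate holds was counted on some computed cases of the class; for further cases it may hold less often.

A basis as small as def2-SVP describes oxidised sulfur poorly. The electronic reaction energies are better taken from ωB97M-V/def2-TZVP, which on the same geometries gives +14.0 kcal/mol for the acetyl member and +8.8 kcal/mol for the hydrogen member. In free energy that makes -2.4 kcal/mol for the acetyl member, which is downhill, not uphill.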